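The reaction as drawn is `C[C@H:3]1[C:1](=O)[CH:8]=[C:5]1CC#N>>C/[CH:3]=[C:5](\CC#N)[CH:8]=[C:1]=O`.

Which groups sit at the reacting atoms? C1 carries the carbonyl oxygen. C3 is bonded to C1 and carries a methyl group and one hydrogen. C5 is bonded to C3 and carries a methylene group that bears the cyano group. C8 has one hydrogen and links C5 back to C1. The ring of the reactant holds four carbon atoms.

What changes between the two drawings? C1-C3 breaks and the ring opens. C8-C5 drops to a single bond. C5-C3 rises to a double bond, and so does C1-C8. In the product, C1 has double bonds to both C8 and oxygen.

The step drawn here, read from left to right, is an electrocyclic ring opening of a cyclobutenone to a vinylketene.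

How high is the pass between these two structures? From which point is it counted, and what does the number do when the level of theory changes?

Unless something else is named, an energy here is an electronic energy at ωB97M-V/def2-TZVP on geometries from B3LYP-D3(BJ)/def2-SVP in the gas phase and a barrier is counted from the reactant at its lowest located minimum. The calculation gives the ring opening a 28.8 kcal/mol barrier above the reactant at its lowest located minimum, in electronic energy at ωB97M-V/def2-TZVP//B3LYP-D3(BJ)/def2-SVP in the gas phase.

Is there another place to start the count? A second starting point exists: the minimum at the reactant end of the path. The same saddle point carries a 28.6 kcal/mol barrier above the minimum at the reactant end of the path, in electronic energy at ωB97M-V/def2-TZVP//B3LYP-D3(BJ)/def2-SVP in the gas phase.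

What happens when the geometries stay and the level of theory changes? Level after level on the same structures (the saddle point and the minima on both sides, from B3LYP-D3(BJ)/def2-SVP), the barrier in electronic energy above the reactant at its lowest located minimum in the gas phase reads 25.3 kcal/mol at B3LYP-D3(BJ)/def2-SVP, 26.3 kcal/mol at B3LYP/6-31G(d), 28.0 kcal/mol at M06-2X/def2-TZVP, 30.4 kcal/mol at ωB97X-D/def2-SVP and 28.8 kcal/mol at ωB97M-V/def2-TZVP.

How far does each level stand from the one that supplied the geometries? Set against B3LYP-D3(BJ)/def2-SVP, B3LYP/6-31G(d)//B3LYP-D3(BJ)/def2-SVP moves the barrier, counted from the reactant at its lowest located minimum, by 1.0 kcal/mol: the two values count as about the same; both barriers are in electronic energy in the gas phase. Then, set against B3LYP-D3(BJ)/def2-SVP, M06-2X/def2-TZVP//B3LYP-D3(BJ)/def2-SVP raises the barrier, counted from the reactant at its lowest located minimum, by 2.7 kcal/mol; both barriers are in electronic energy in the gas phase. Finally, set against B3LYP-D3(BJ)/def2-SVP, ωB97X-D/def2-SVP//B3LYP-D3(BJ)/def2-SVP raises the barrier, counted from the reactant at its lowest located minimum, by 5.1 kcal/mol; both barriers are in electronic energy in the gas phase.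

Where does the step lead? The ring opening has a reaction energy of -2.2 kcal/mol between the minima at the two ends of the path, in electronic energy at B3LYP-D3(BJ)/def2-SVP in the gas phase. It also has a reaction energy of 0.1 kcal/mol between the minima at the two ends of the path, in electronic energy at ωB97M-V/def2-TZVP//B3LYP-D3(BJ)/def2-SVP in the gas phase.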